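What sits on the reacting atoms? You can read it off the drawing: `C=[N:6][C:1](=C)C.N/[CH:3]=[CH:4]/O>>C=[N:6][C@H:3](N)[C@@H:4](O)[C:1](=C)C`. Sorted by what happens to the bonds, this step stands with steps that start from two molecules, from a public data set, recomputed at one level, in which likewise a carbon-carbon bond forms, a carbon-nitrogen bond forms, a carbon-nitrogen bond breaks and a carbon-carbon double bond becomes a single bond. Membership goes by the changing bonds and by which of them share an atom, not by what else the molecules bear; the largest member has 10 non-hydrogen atoms. Take `C=[N:6][C:1](=C)C` and look at C1: you find a methyl group, a methylene end held by a double bond, and a single bond to N6. N6 carries a methylene end of its own, also through a double bond. Now turn to `N/[CH:3]=[CH:4]/O`: C3 and C4 share a double bond, the amino group sits on C3, the hydroxyl group sits on C4, and each of these two carbons has one hydrogen. Which bonds change? C1-N6 breaks, C1-C4 forms, N6-C3 forms, and C4-C3 drops to a single bond, all in the same step. What does that ask of the saddle point? There, C1, C4, C3 and N6 form a ring of four atoms. And what is new in `C=[N:6][C@H:3](N)[C@@H:4](O)[C:1](=C)C`? You now have an open chain in which C3 and C4 stand between N6 and C1. C3 bears N6, the amino group and a hydrogen; C4 bears C1, the hydroxyl group and a hydrogen, and both carbons are drawn as stereocentres. Measured from the separated molecules, the two barriers share one level, B3LYP-D3(BJ)/def2-SVP in the gas phase, which also gave geometries and harmonic frequencies; in this class two molecules meet at the saddle point. Vibrations keep half a quantum each even at absolute zero: the zero-point energy; its change on the way to the saddle point goes into the barrier. This step's barrier goes from 38.9 kcal/mol in electronic energy to 39.5 kcal/mol with zero-point energy: by +0.6 kcal/mol. Four in five of 210 counted steps of the class show a correction from +0.3 kcal/mol to +1.9 kcal/mol, median +1.1 kcal/mol; this step's correction lies inside that range. To estimate a further step of this class, add 1.1 kcal/mol to its electronic barrier and expect to be within 0.8 kcal/mol, as for at least four in five counted steps. On this step the rule predicts 40.0 kcal/mol, the calculation finds 39.5 kcal/mol, 0.5 kcal/mol away, inside the margin.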